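Two bonds have to be made in `CC[N+:9](=[CH2:2])[O-:5].COCC[C:8]#[CH:4]>>CC[N:9]1[CH2:2][C:8](CCOC)=[CH:4][O:5]1`: C2-C8 and O5-C4. C2-N9 drops to a single bond. C8-C4 is drawn triple on the left and double on the right. Now I read the partners. N9 carries the positive charge, an ethyl group, the methylene end C2 and O5, and O5 carries the negative charge. In the other molecule, C4 is the terminal carbon with its one hydrogen, and C8 bears the methoxyethyl chain. So C2 meets C8, and O5 meets C4. I count the product ring: N9, C2, C8, C4, O5. That makes five ring atoms, and the product is drawn with no formal charges.

The step drawn here, read from left to right, is a 1,3-dipolar cycloaddition of a nitrone to an alkyne.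

Now the saddle point. There the reacting atoms form a ring of five atoms. The saddle point and the minima on both sides were optimised at B3LYP-D3(BJ)/def2-SVP. Two other levels are single points on those geometries. How high is the barrier at the geometry's own level? What happens when I swap the functional? What happens when I then swap the basis set?

I begin with the geometry's own level. Barriers are counted from the separated molecules; unless something else is named they are given in electronic energy, in the gas phase, at B3LYP-D3(BJ)/def2-SVP. The calculation gives a 9.4 kcal/mol barrier above the separated molecules, in electronic energy at B3LYP-D3(BJ)/def2-SVP in the gas phase. Between the two sides of the arrow I get a reaction energy of -49.5 kcal/mol between the separate, relaxed molecules of the two sides, in electronic energy at B3LYP-D3(BJ)/def2-SVP in the gas phase.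

Next I swap the functional and keep the basis set. That single point yields an 8.4 kcal/mol barrier above the separated molecules, in electronic energy at PBE0-D3(BJ)/def2-SVP//B3LYP-D3(BJ)/def2-SVP in the gas phase. For the two sides it yields a reaction energy of -56.7 kcal/mol between the separate, relaxed molecules of the two sides, in electronic energy at PBE0-D3(BJ)/def2-SVP//B3LYP-D3(BJ)/def2-SVP in the gas phase. Now I set this beside my starting level. Going from B3LYP-D3(BJ)/def2-SVP to PBE0-D3(BJ)/def2-SVP//B3LYP-D3(BJ)/def2-SVP, in electronic energy in the gas phase, moves the barrier, counted from the separated molecules, by 1.0 kcal/mol, which counts as about the same.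

Now I keep that functional and swap the basis set. This single point comes out with a 13.7 kcal/mol barrier above the separated molecules, in electronic energy at PBE0-D3(BJ)/def2-TZVP//B3LYP-D3(BJ)/def2-SVP in the gas phase. For the two sides I now have a reaction energy of -49.4 kcal/mol between the separate, relaxed molecules of the two sides, in electronic energy at PBE0-D3(BJ)/def2-TZVP//B3LYP-D3(BJ)/def2-SVP in the gas phase. One comparison remains, again against my starting level. Going from B3LYP-D3(BJ)/def2-SVP to PBE0-D3(BJ)/def2-TZVP//B3LYP-D3(BJ)/def2-SVP, in electronic energy in the gas phase, raises the barrier, counted from the separated molecules, by 4.3 kcal/mol.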